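`C=N[N:7](N)/[CH:3]=[CH:9]/C=O`

What does it take to make N7-C9 and turn the double bond C3-C9 into a single bond in `C=N[N:7](N)/[CH:3]=[CH:9]/C=O>>C=N[N@@+:7]1(N)[C@@H:9](C=O)[CH-:3]1`, and how far does the barrier of such a step depend on the kind of calculation?

A carbon-nitrogen bond forms and a carbon-carbon double bond becomes a single bond: this pattern the step shares with the other members of its class, steps that start from one molecule, all from a public data set, all recomputed alike. The class takes in which changing bonds share an atom and leaves out all else in a structure; in size the members go up to 10 non-hydrogen atoms.

N7-C9 is the new bond, and it joins two atoms that have C3 between them in the reactant. C3-C9 drops to a single bond, and no bond is drawn as broken. The reactant is one neutral, open-chain molecule with eight non-hydrogen atoms: four carbons, three nitrogens and one oxygen. N7 carries three groups as drawn: C3, an amino group, and a second nitrogen that is doubly bonded to a methylene carbon. N7 is therefore bonded to two other nitrogens. C3 and C9 each bear one hydrogen, and their double bond is drawn trans, with N7 at the C3 end and an aldehyde group at the C9 end. The product is an isomer of the reactant, and what is new in it is a three-membered ring of N7, C3 and C9. N7 now bears a formal positive charge, C3 bears a formal negative charge, and N7 and C9 are drawn as stereocentres.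

Electronic energies in the gas phase, barriers from the minimum at the reactant end of the path; both levels on geometries from B3LYP-D3(BJ)/def2-SVP. Between B3LYP-D3(BJ)/def2-SVP and ωB97M-V/def2-TZVP this step's barrier moves by -2.8 kcal/mol: from 89.0 kcal/mol to 86.2 kcal/mol. In its class, 96 steps computed alike, the same change comes to -0.5 kcal/mol in the median and to between -3.4 kcal/mol and +2.8 kcal/mol in eight of ten: this step lies inside that span. The class's median move is small, -0.5 kcal/mol, so it is the allowance that counts; for a next step computed alike expect the barrier at ωB97M-V/def2-TZVP within 3.3 kcal/mol of its barrier at B3LYP-D3(BJ)/def2-SVP plus the class's median: it held in eight of ten or more of these steps. This step's own barriers, 89.0 kcal/mol at B3LYP-D3(BJ)/def2-SVP and 86.2 kcal/mol at ωB97M-V/def2-TZVP, differ by 2.8 kcal/mol; with the median added the sum reads 88.5 kcal/mol and misses by 2.3 kcal/mol: within the allowance. This step belongs to the 96 steps counted.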